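A: In `C[c:6]1[cH:4]o[c:1](O)[c:8]1N>>C[C:6]1=[C:8](N)[C@@:1]2(O)O[C@H:4]21`, what has to happen to C1-C4, C1-C8, C8-C6 and C6-C4, and how high is the barrier of this step?

B: In this step a carbon-carbon bond forms, an aromatic carbon-carbon bond becomes a double bond, two aromatic carbon-carbon bonds become single bonds and two aromatic carbon-oxygen bonds become single bonds; the steps of its class, steps that start from one molecule, taken from a public data set and computed anew, all share this pattern of bonds between the same elements. Of a structure only the changing bonds, and which of them have an atom in common, decide on membership; 10 non-hydrogen atoms is the largest member's size.

Take the bond to be made. C1-C4 forms, and its two ends belong to one and the same molecule. That molecule is a furan: a ring of five atoms, running from the ring oxygen through C1, C8 and C6 to C4 and back to the oxygen. The two ends of the new bond are the two carbons that flank the ring oxygen. C1 bears a hydroxyl group, C8 an amino group, C6 a methyl group and C4 a hydrogen atom. Around the carbon rim, C1-C8 drops to a single bond, C8-C6 rises to a double bond and C6-C4 drops to a single bond. The product is a bicycle built on the new bond. C1-C4 closes a four-membered carbon ring of C1, C8, C6 and C4, and it is also a side of a three-membered ring with the oxygen, an epoxide. C1 now bears the hydroxyl group, the epoxide oxygen, C4 and C8, with no hydrogen on it. C4 bears its hydrogen, the epoxide oxygen, C1 and C6. Both carbons are drawn with a defined configuration.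

B3LYP-D3(BJ)/def2-SVP for energies, geometries and harmonic frequencies alike, an ideal gas at 298.15 K and 1 atm; in this class one molecule passes through the saddle point, and barriers count from the minimum at the reactant end of the path. A Gibbs free energy of activation adds to the electronic barrier the changes in zero-point energy, thermal enthalpy and, times minus the temperature, entropy. In electronic energy the barrier is 88.2 kcal/mol, in free energy 85.8 kcal/mol: this step's correction comes to -2.4 kcal/mol. 57 of this class's steps give a median correction of -2.7 kcal/mol; their middle four fifths span -3.5 kcal/mol to -1.8 kcal/mol; the step told here lies inside that range. With 2.7 kcal/mol taken off, the electronic barrier met the barrier in free energy within 0.9 kcal/mol in at least four of five counted steps; the same serves for a further step of the class. Here: 88.2 kcal/mol less 2.7 kcal/mol leaves 85.5 kcal/mol, against 85.8 kcal/mol computed: 0.3 kcal/mol apart, inside the margin.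

How often such an estimate holds was counted on some computed cases of the class; for further cases it may hold less often.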